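Bonds to make and break in `Cl[C:10]1=[CH:1][CH2:13][CH2:3][CH:6]=[CH:9]1.[CH2:5]=[CH2:4]>>Cl[c:10]1[cH:1][cH:13][cH:3][cH:6][cH:9]1.[CH3:5][CH3:4]`: H13-C5 and H3-C4 form, H13-C13 and C3-H3 break. As drawn, from left to right, this step is a transfer of two hydrogens from a dihydroarene to an alkene, drawn as one step.

The dihydroarene is `Cl[C:10]1=[CH:1][CH2:13][CH2:3][CH:6]=[CH:9]1`, a six-membered carbon ring; going round it, the atoms are C10, C1, C13, C3, C6, C9. C13 and C3 are the two saturated ring atoms. They are bonded to each other and each bears two hydrogens: H13 is one of the pair on C13, H3 one of the pair on C3. The remaining four ring atoms carry the two drawn double bonds, C10-C1 and C6-C9, joined through the single bond C9-C10. C1, C6 and C9 each bear one hydrogen. C10 bears chlorine, the one substituent on the ring. Counting round the ring, C1 stands between C10 and C13, and the path from C10 to C3 runs through C9 and C6.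

The alkene is `[CH2:5]=[CH2:4]`, ethene: C5 and C4 are joined by the double bond, each bears two hydrogens, and there is no substituent. H13 ends up on C5 and the former H3 on C4, one hydrogen for each alkene carbon, and C5-C4 drops to a single bond. In the ring, C13-C3, C13-C1, C3-C6 and C9-C10 gain double-bond character, while C6-C9 and C10-C1 stop being localised double bonds. New in the products: a benzene ring with chlorine on C10, `Clc1ccccc1`, and ethane, `[CH3:5][CH3:4]`, with three hydrogens on each of C5 and C4.

Barriers from the separated molecules, in electronic energy, in the gas phase, on geometries optimised at B3LYP-D3(BJ)/def2-SVP. At B3LYP/def2-SVP this step's barrier is 27.9 kcal/mol, at B3LYP-D3(BJ)/def2-SVP 23.0 kcal/mol: a move by -4.9 kcal/mol. Eight of ten of the 32 steps of its class computed alike show a move between -10.6 kcal/mol and -5.3 kcal/mol, with a median of -8.2 kcal/mol: this step lies over the upper end of that span. For a next step of this class computed alike: add the class's median to the barrier at B3LYP/def2-SVP and allow for 2.9 kcal/mol: in eight of ten or more of these steps the sum lay that near the barrier at B3LYP-D3(BJ)/def2-SVP. On this step itself 27.9 kcal/mol with the median added gives 19.7 kcal/mol, 3.3 kcal/mol from the 23.0 kcal/mol at B3LYP-D3(BJ)/def2-SVP: outside that allowance; taken as it is, the barrier at B3LYP/def2-SVP misses that at B3LYP-D3(BJ)/def2-SVP by 4.9 kcal/mol; this step is itself among the 32 steps counted. This step's barrier is better taken from ωB97M-V/def2-TZVP, which on the same geometries gives 34.2 kcal/mol.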